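The forecaster thought of the five-membered ring at once. I write the step out before I say anything about it: `CC(=O)OC[n:8]1[n:4][c:6](-c2ccccc2)[o:3][c:7]1=O>>CC(=O)OC[N-:8][N+:4]#[C:6]c1ccccc1.O=[C:7]=[O:3]`. The step drawn here, read from left to right, is a loss of carbon dioxide from a 1,3,4-oxadiazol-2(3H)-one to a nitrile imine.

I read the left side atom by atom. The ring runs N8, N4, C6, O3, C7 and closes back on N8. That makes five ring atoms. C6 carries the phenyl group. N8 carries the acetoxymethyl group. C7 carries a carbonyl oxygen outside the ring. Now the right side. One product is `CC(=O)OC[N-:8][N+:4]#[C:6]c1ccccc1`. The other is `O=[C:7]=[O:3]`. In the nitrile imine, N4 and C6 are joined by a triple bond. N4 bears the positive formal charge and N8 bears the negative one. In carbon dioxide, C7 keeps O3 and its carbonyl oxygen. Two bonds break, C6-O3 and N8-C7. No new bond forms. I commit to that reading and go on.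

Now the forecaster's reasoning, one step at a time. The forecaster reasoned that delocalisation over the ring would make this step thermally demanding. It thought the dipole on the product side would be stabilised to a lesser degree. It expected the phenyl group on C6 to help by conjugating with the developing fragment. It expected the acetoxymethyl group on N8 to accommodate the negative charge on that nitrogen. The forecaster judged that neither group would lower the barrier dramatically. It concluded with one figure for that barrier.

Next came the two breaking bonds. The forecaster argued that C6-O3 would be the weaker link. It reasoned that breaking this bond would let C6-N4 tighten toward a triple bond. It expected N8-C7 to resist because nitrogen lone-pair donation into the carbonyl would give it partial double-bond character. The forecaster pictured C6-O3 as the bond that would be stretched further at the transition state. It guessed one length for each bond. It assumed that both bonds would be substantially stretched and that neither would be severed. The forecaster concluded that the transition state would be central.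

I leave the forecast there and take the energy. What follows is free energy (low modes after Grimme, 1 M) at ωB97M-V/def2-TZVP on geometries from B3LYP-D3(BJ)/def2-SVP in the gas phase wherever nothing else is named, with each barrier counted from the minimum at the reactant end of the path. How high is the climb? Keeping the structures of the saddle point and of the minima on both sides as B3LYP-D3(BJ)/def2-SVP gave them, the barrier in free energy (low modes after Grimme, 1 M) above the minimum at the reactant end of the path in the gas phase is 47.7 kcal/mol at B3LYP-D3(BJ)/def2-SVP, 48.5 kcal/mol at B3LYP/6-31G(d), 50.8 kcal/mol at ωB97X-D/6-311+G(d,p), 54.7 kcal/mol at ωB97X-D/def2-SVP and 53.0 kcal/mol at ωB97M-V/def2-TZVP. The blind forecast of 36.0 kcal/mol for the barrier in free energy (low modes after Grimme, 1 M) above the minimum at the reactant end of the path at ωB97M-V/def2-TZVP//B3LYP-D3(BJ)/def2-SVP in the gas phase lies 17.0 kcal/mol under the calculated value.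

Next I go to the geometry and take one ring bond at a time. I begin with the bond at O3. I note a C6-O3 distance of 1.37 Å at the reactant end of the path. The saddle point then shows a C6-O3 distance of 2.44 Å at the transition state. The forecast of 2.05 Å for C6-O3 is 0.39 Å shorter than the calculated value.

Now the bond at N8. I start this one from an N8-C7 distance of 1.38 Å at the reactant end of the path. The saddle point carries an N8-C7 distance of 1.65 Å at the transition state. As for this bond, the forecast of 1.85 Å for N8-C7 is 0.20 Å longer than the calculated value.

I move from lengths to electrons. By bond order is meant the Wiberg bond order in the IAO basis, by charge the IAO charge, at B3LYP-D3(BJ)/def2-SVP. I check O3. The path starts with a charge of -0.31 e on O3 at the reactant end of the path, and the saddle point has a charge of -0.53 e on O3 at the transition state. I check C7 in the same way. The path starts with a charge of 0.54 e on C7 at the reactant end of the path, and the saddle point has a charge of 0.58 e on C7 at the transition state.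

Then the bond orders at the saddle point. The bond order of C6-O3 at the transition state, 0.12, is smaller than that of N8-C7, 0.63. Two further ring bonds show a C6-N4 bond order of 2.25 at the transition state and a C7-O3 bond order of 1.57. How far has each breaking bond come? C6-O3 stands at 88% of its change in bond order. N8-C7 stands at 45% of its change in bond order. The two breaking bonds have made 67% of their change in bond order on average. I record a synchronicity of 0.67 at the transition state. Along the path the bonds change in one stage. That leaves the look of the transition state. The blind forecast that the transition state would be central does not hold: this is a late transition state.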